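Let us start with what is drawn in `CC(C)C[C@@H:4](C)[C:9](=O)[N:7]=[N+:8]=[N-:6]`. C4 is a stereocentre that carries a methyl group, an isobutyl group and a hydrogen, and it is bonded to the carbonyl carbon C9. C9 bears the oxygen and N7, and N7 begins the azide chain that runs on through N8 to N6. On the product side we have `CC(C)C[C@@H:4](C)[N:7]=[C:9]=O` and `[N:8]#[N:6]`. Reading across, C4-C9 breaks, C4-N7 forms and N7-N8 breaks, all in the same step, and C4 keeps its stereo label.

What would one guess for the energies from these drawings alone? The forecaster reasoned that the cost should lie mainly in loosening the link between N7 and N8 while the migrating carbon is still partly attached to C9. It thought that a secondary alkyl carbon should migrate more readily than a primary one, so that the barrier would be somewhat reduced. For the reaction energy, the forecaster argued that the triple bond of the departing dinitrogen and the two double bonds of the cumulated product should more than repay the bonds given up.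

Now we need a convention: the level is ωB97M-V/def2-TZVP//B3LYP-D3(BJ)/def2-SVP in the gas phase and the energies are given in electronic energy, unless something else is named; a barrier is counted from the reactant at its lowest located minimum. For the climb to the saddle point we find a 25.8 kcal/mol barrier in electronic energy above the reactant at its lowest located minimum at ωB97M-V/def2-TZVP//B3LYP-D3(BJ)/def2-SVP in the gas phase. On that height, the blind forecast of 27.0 kcal/mol for the barrier in electronic energy above the reactant at its lowest located minimum at ωB97M-V/def2-TZVP//B3LYP-D3(BJ)/def2-SVP in the gas phase was 1.2 kcal/mol too high, which counts as a hit. The two sides of the equation are separated by a -54.0 kcal/mol reaction energy in electronic energy between the separate, relaxed molecules of the two sides at ωB97M-V/def2-TZVP//B3LYP-D3(BJ)/def2-SVP in the gas phase. The blind forecast of -42.0 kcal/mol for the reaction energy in electronic energy between the separate, relaxed molecules of the two sides at ωB97M-V/def2-TZVP//B3LYP-D3(BJ)/def2-SVP in the gas phase was 12.0 kcal/mol too high.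

Next we walk through the kinds of energy. With the vibrational ground state included we write down a 22.9 kcal/mol barrier in electronic energy with zero-point energy above the reactant at its lowest located minimum at ωB97M-V/def2-TZVP//B3LYP-D3(BJ)/def2-SVP in the gas phase. The thermal terms bring us to a 23.3 kcal/mol barrier in enthalpy above the reactant at its lowest located minimum at ωB97M-V/def2-TZVP//B3LYP-D3(BJ)/def2-SVP in the gas phase, and the next line on the board is a 22.6 kcal/mol barrier in free energy (harmonic, 1 atm) above the reactant at its lowest located minimum at ωB97M-V/def2-TZVP//B3LYP-D3(BJ)/def2-SVP in the gas phase. In the treatment after Grimme, the entropy of each vibration is placed between that of a harmonic oscillator and that of a free rotor, closer to the rotor the softer the vibration, while zero-point energy and enthalpy stay harmonic. With it we obtain a 22.5 kcal/mol barrier in free energy (low modes after Grimme, 1 atm) above the reactant at its lowest located minimum at ωB97M-V/def2-TZVP//B3LYP-D3(BJ)/def2-SVP in the gas phase. The other standard state leaves us with a 22.5 kcal/mol barrier in free energy (low modes after Grimme, 1 M) above the reactant at its lowest located minimum at ωB97M-V/def2-TZVP//B3LYP-D3(BJ)/def2-SVP in the gas phase.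

Then the same geometries at other levels: the barrier in electronic energy above the reactant at its lowest located minimum in the gas phase, always with the saddle point and the minima on both sides as optimised at B3LYP-D3(BJ)/def2-SVP, comes to 33.7 kcal/mol at B3LYP-D3(BJ)/def2-SVP, 30.4 kcal/mol at M06-2X/6-31G(d), 30.0 kcal/mol at ωB97X-D/6-311+G(d,p), 31.1 kcal/mol at ωB97X-D/def2-TZVP and 25.8 kcal/mol at ωB97M-V/def2-TZVP. Finally we put a continuum around the molecule: going from the gas phase to a conductor-like polarizable continuum model of acetonitrile at B3LYP-D3(BJ)/def2-SVP, in electronic energy, lowers the barrier, counted from the reactant at its lowest located minimum, by 1.2 kcal/mol. For the second medium, going from the gas phase to the SMD (solvation model based on density) continuum model of toluene at B3LYP-D3(BJ)/def2-SVP, in electronic energy, moves the barrier, counted from the reactant at its lowest located minimum, by 0.1 kcal/mol, which counts as about the same.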